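`C=C[N:8]=[N+:7]=[N-:9].C[C:3]([N+](=O)[O-])=[CH2:1]>>C=C[N:8]1[N:7]=[N:9][C@@:3](C)([N+](=O)[O-])[CH2:1]1`

`C[N:8]=[N+:7]=[N-:9].C[C:3]([N+](=O)[O-])=[CH2:1]>>C[N:8]1[N:7]=[N:9][C@:3](C)([N+](=O)[O-])[CH2:1]1`

Read from left to right, both reactions drawn here are of one class: each is a 1,3-dipolar cycloaddition of an azide to an alkene.

One swap separates the two: the group on N8 is a vinyl group in the vinyl member and a methyl group in the methyl member. Everything else in the drawings is the same, except that the products are drawn with opposite configurations at C3; that choice is arbitrary, as each reaction gives both enantiomers. Each member starts from two molecules. One is an organic azide, a chain of three nitrogens: N8 carries the varied group, N7 in the middle has the formal plus charge, and N9 at the other end has the formal minus charge. The other is the same alkene in both members: a methylene end, C1, double-bonded to C3, which carries a methyl group and a nitro group. Two bonds form, N8-C1 and N9-C3. No bond is drawn as breaking, and C1-C3 and N7-N8 each drop to a single bond. The varied group sits directly on N8, an atom that takes one of the new bonds. In the vinyl member, its carbon-carbon double bond stands untouched in the product. Each product is a five-membered ring of N8, N7, N9, C3 and C1, with N7 and N9 double-bonded, the varied group on N8, and the methyl and nitro groups on C3.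

One set of geometries, from the gas phase, serves both media; the barriers are given in electronic energy, all of them at B3LYP-D3(BJ)/def2-SVP; two barriers that lie 1.0 kcal/mol or less apart count as too close to call; both members' barriers are counted from the separated molecules.

The vinyl member's barrier stands at 12.1 kcal/mol and the methyl member's at 10.1 kcal/mol in the gas phase; between the two lies a gap of 2.0 kcal/mol, the methyl member being the lower.

In a conductor-like polarizable continuum model of acetonitrile the calculation gives 12.2 kcal/mol for the vinyl member and 10.7 kcal/mol for the methyl member: the methyl member has the lower barrier, by 1.5 kcal/mol.

Set against the gas phase, the conductor-like model of acetonitrile moves the vinyl member's barrier by +0.1 kcal/mol and the methyl member's by +0.6 kcal/mol; the methyl member's barrier less the vinyl member's makes a gap of -2.0 kcal/mol before the change and of -1.5 kcal/mol after, a move of 0.5 kcal/mol.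

Across 490 counted pairs of 505 reactions in this class, a single barrier moves by a median of 1.4 kcal/mol, the gap of a pair by a median of 0.5 kcal/mol, signs left aside; eight of ten gaps stay within 1.1 kcal/mol; counted over the 278 pairs whose gap is called in the gas phase: the same order in the conductor-like model of acetonitrile in 228, the other order in none, too close to call in 50; this pair is one of those counted.

When a further pair of the class is taken up, the gap in the conductor-like model of acetonitrile is estimated as the gap in the gas phase, plus or minus 1.1 kcal/mol in eight cases of ten; a single barrier is another matter: its median move, 1.4 kcal/mol, is at least twice the gap's, 0.5 kcal/mol; these numbers leave aside how near the continuum model comes to the truth.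

For this pair the gap's move is 0.5 kcal/mol: within the 1.1 kcal/mol that covers eight cases of ten; the order of the two holds, with the methyl member the lower in the gas phase as in the conductor-like model of acetonitrile.

How often such an estimate holds was counted on some computed cases of the class; for further cases it may hold less often.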